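How far apart do two kinds of calculation put the barrier of this step, and what do I allow for on a next step of its class?

Look first at what sits on and next to the reacting atoms in `C[C:9]#[N+:5][CH2-:7].C[C:1]#[C:6]c1cccnc1>>C[C:9]1=[N:5][CH2:7][C:6](c2cccnc2)=[C:1]1C`. As drawn, from left to right, this step is a 1,3-dipolar cycloaddition of a nitrile ylide to an alkyne.

In the nitrile ylide, C9 carries a methyl group and a triple bond to N5, which bears the formal positive charge. N5 is also joined to C7, a methylene end with the formal negative charge. In the alkyne, C1 carries a methyl group and C6 carries a pyridine ring, attached through a ring carbon that is one atom removed from the ring nitrogen. Two bonds form: C9-C1 joins the methyl-bearing end of the ylide to the methyl-bearing alkyne carbon, and C7-C6 joins the methylene end to the alkyne carbon with the pyridine ring. The triple bond C1-C6 becomes a double bond, and the carbon-nitrogen triple bond of the ylide becomes a double bond as well. What is new in the product is a five-membered ring that holds both of these double bonds, and N5 and C7 are formally neutral in it.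

Barriers from the separated molecules, in electronic energy, in the gas phase, on geometries optimised at B3LYP-D3(BJ)/def2-SVP. Between B3LYP-D3(BJ)/def2-SVP and ωB97M-V/def2-TZVP this step's barrier moves by +3.3 kcal/mol: from 6.1 kcal/mol to 9.4 kcal/mol. The class's own record, 143 steps computed alike: a median move of +2.8 kcal/mol, eight of ten from +2.2 kcal/mol to +3.5 kcal/mol: this step lies inside that span. Take the barrier at B3LYP-D3(BJ)/def2-SVP of a next step computed alike and add the median of its class; the barrier at ωB97M-V/def2-TZVP should lie within 0.7 kcal/mol of that: of the steps counted, eight of ten or more bear that out. If nothing is added, this step's barrier at B3LYP-D3(BJ)/def2-SVP is 3.3 kcal/mol off the one at ωB97M-V/def2-TZVP; the class's median added gives a sum of 8.9 kcal/mol, 0.5 kcal/mol away: within the allowance. This step is one of the 143 steps counted.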